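Notes to self on this step: `O=C(n1c(=O)cc(C)o1)/[CH:2]=[CH:5]/c1cocc1.[CH:6]1[CH:3]=[CH:9]C[CH:7]=1.c1cccc(Nc2c(c(c2Nc2ccccc2)=O)=O)c1>>c1(cocc1)[C@@H:5]1[C@@H:7]2[CH:6]=[CH:3][C@H:9]([C@H:2]1C(n1oc(C)cc1=O)=O)C2.c1c(Nc2c(c(c2=O)=O)Nc2ccccc2)cccc1`

The forecaster thought that the diphenylsquaramide would come through unchanged and would bind the carbonyl oxygens of the substrate through its two nitrogen-bound hydrogens. It should draw electron density away and lower the acceptor orbital of the alkene. Read left to right, the step is a Diels-Alder reaction of an unsaturated carbonyl compound with a squaramide beside it. The forecaster saw the structures, the bonds that change, the method and what was asked, but no number.

Reading the drawing: C5 carries the furan ring and C2 the carbonyl of the acyl group. C5-C7 and C2-C9 are the new bonds. C2-C5, C7-C6 and C3-C9 each drop to a single bond in the product, and C6-C3 becomes double.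

Height of the barrier next. The forecaster reasoned that the acyl group should be strongly activating. It expected the ring nitrogen to be a poor donor and the carbonyl to behave more like a ketone than an ordinary amide. The forecaster argued that the furan ring would pull the other way. It would conjugate with the alkene, and that conjugation should be lost on reaction. The forecaster assumed that diene and substrate would lie together beforehand, so the barrier should get no credit for their association. The forecaster expected a barrier set by the balance between the activation and the lost conjugation.

Then the lengths at the saddle point. The forecaster reasoned that C5 would be the beta carbon with the largest share of the acceptor orbital. Attack there should place negative charge on the carbonyl side. So C5-C7 should be the shorter of the two forming bonds. C2-C9 should be the longer one because the alpha carbon C2 would take on enolate character. The forecaster thought the furan ring would soften this imbalance a little. It reasoned that binding of the diphenylsquaramide would sharpen the imbalance.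

Now the numbers. For the energies: the scale is gas-phase electronic energy, from the starting minimum; in that minimum the molecules form one complex. Both geometries and energies stem from OrbMol v2, which is a neural network potential. The potential approximates ωB97M-V/def2-TZVPD. A small network trained on like steps at the potential's target DFT level corrected both geometries and energies. The calculation yields an activation barrier of 17.1 kcal/mol. The blind forecast of 15.0 kcal/mol for the barrier lies 2.1 kcal/mol under the calculated value. The step as a whole carries a -22.6 kcal/mol reaction energy between the two end minima, where the products lie together as one complex. The barrier starts from one conformer and arrangement of the partners, and a lower one may exist.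

On to the bonds: the Wiberg bond orders were computed with GFN2-xTB. The new bonds show a bond order of 0.35 for C5-C7 in the transition state and a bond order of 0.22 for C2-C9. The alkene of the substrate has a bond order of 1.40 for C2-C5. Across the diene carbons stand a bond order of 1.44 for C7-C6, a bond order of 1.39 for C6-C3 and a bond order of 1.51 for C3-C9.

Lengths last. The product has C5-C7 at 1.57 Å in the path's last minimum and C2-C9 measuring 1.58 Å at the product end. The saddle point has C5-C7 of length 2.11 Å. The guess of 2.10 Å for C5-C7 is 0.01 Å shorter than the calculated value. The saddle point also has C2-C9 of length 2.36 Å at the saddle point. The forecast of 2.60 Å for C2-C9 is 0.24 Å longer than the calculated value. A hydrogen bond that is not drawn joins a hydrogen on nitrogen of the diphenylsquaramide to a carbonyl oxygen (four bonds from C2) at all three points. The carbonyl group on the alkene lies away from the diene (exo), and the other approach is not told here.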